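Look at the two molecules before anything else, and start with what is drawn. The diene is `[CH2:5]=[CH:1]/[CH:4]=[CH:2]/OC`. Its four chain carbons run C2, C4, C1, C5, a methoxy group sits on C2, and C5 is a methylene end. The partner is `[CH:9]#[C:6]C#N`, where a cyano group sits on C6 and C9 carries a hydrogen.

What can these two do? Each end of the diene has to bond to one end of the alkyne, and you can pair them in two ways. On the ortho path, `CO/[CH:2]=[CH:4]/[CH:1]=[CH2:5].N#C[C:6]#[CH:9]>>CO[C@H:2]1[CH:4]=[CH:1][CH2:5][CH:9]=[C:6]1C#N`, the new bonds are C5-C9 and C2-C6, and the methoxy carbon C2 ends up bonded directly to C6, the carbon with the cyano group. On the meta path, `CO/[CH:2]=[CH:4]/[CH:1]=[CH2:5].N#C[C:6]#[CH:9]>>CO[C@@H:2]1[CH:4]=[CH:1][CH2:5][C:6](C#N)=[CH:9]1`, the new bonds are C5-C6 and C2-C9, and C9 stands between C2 and C6 in the ring of `CO[C@@H:2]1[CH:4]=[CH:1][CH2:5][C:6](C#N)=[CH:9]1`. Within the diene, both paths do the same thing: C1-C4 rises to a double bond, while C5-C1 and C4-C2 each drop to a single bond; in the alkyne, C6-C9 drops from a triple to a double bond on both paths. In both, the reacting atoms form a ring of six atoms at the transition state.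

Which pairing would you pick from the structures alone? The forecaster reasoned that the oxygen lone pair would push electron density through the diene, with the largest donor coefficient at C5. The forecaster reasoned that the cyano group would leave the largest acceptor coefficient on C9. It reasoned that the two large termini should pair, which would mean C5 with C9 and C2 with C6. The forecaster expected that the ortho path would have the lower barrier, and it guessed a size for the gap as well.

The level is ωB97M-V/def2-TZVP//B3LYP-D3(BJ)/def2-SVP in the gas phase and the energies are given in electronic energy, unless something else is named; a barrier is counted from the separated molecules. On the order of the two barriers: the blind forecast that the ortho path would have the lower barrier holds: the barrier in electronic energy above the separated molecules at ωB97M-V/def2-TZVP//B3LYP-D3(BJ)/def2-SVP in the gas phase on the ortho path, 17.0 kcal/mol, is lower than that on the meta path, 19.4 kcal/mol. The blind forecast of 2.5 kcal/mol for the gap by which the ortho path would lie below the other, both barriers taken in electronic energy above the separated molecules at ωB97M-V/def2-TZVP//B3LYP-D3(BJ)/def2-SVP in the gas phase, came out 0.1 kcal/mol too large, which counts as a hit. Stated on its own, the barrier in electronic energy above the separated molecules at ωB97M-V/def2-TZVP//B3LYP-D3(BJ)/def2-SVP in the gas phase of the ortho path lies 2.4 kcal/mol below that of the meta path, and the ortho path is favoured over the meta path, of the paths computed.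

Now go to the two saddle points. What do they look like? The ortho one has C5-C9 at 2.05 Å and C2-C6 at 2.71 Å at the ortho transition state. At the ortho transition state, C2-C6 is less advanced than C5-C9. The meta one has C5-C6 at 2.34 Å and C2-C9 at 2.19 Å at the meta transition state.

How far have the new bonds come? One convention first: bond orders are Wiberg bond orders in the IAO basis, at B3LYP-D3(BJ)/def2-SVP. The mean share of their change in bond order that the two forming bonds have made at the meta transition state, 29%, and that at the ortho transition state, 26%, are about the same. And how evenly do the two new bonds develop on each path? The synchronicity at the ortho transition state, 0.48, is smaller than that at the meta transition state, 0.90. Where on the path do the saddle points stand? The transition state is early in both paths.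

What about the products of the two paths? The reaction energy in electronic energy between the separate, relaxed molecules of the two sides at ωB97M-V/def2-TZVP//B3LYP-D3(BJ)/def2-SVP in the gas phase on the meta path, -62.4 kcal/mol, and that on the ortho path, -62.6 kcal/mol, are about the same. Now look at the same two barriers at the level used for the geometries: the barrier in electronic energy above the separated molecules at B3LYP-D3(BJ)/def2-SVP in the gas phase on the ortho path, 9.2 kcal/mol, is lower than that on the meta path, 14.1 kcal/mol.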